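Begin with what sits on the reacting atoms of the dipole `COC(=O)[N-:2][N+:8](C)=[CH2:7]`. N2 carries the ester group and a formal negative charge. N8, the middle atom, carries a methyl group and a formal positive charge, and it is double-bonded to C7, a bare methylene end. The partner is the alkene `C/[CH:5]=[CH:9]/[N+](=O)[O-]`. C5 carries a methyl group, C9 carries the nitro group, and the two groups stand trans across the double bond.

The two ends of the dipole have to bond to the two alkene carbons, and there are two ways of doing this. One way joins C7 to C9 and N2 to C5, which gives `COC(=O)[N:2]1[C@@H:5](C)[C@H:9]([N+](=O)[O-])[CH2:7][N:8]1C`; these are the paths with the nitro-bearing carbon at carbon. The other way joins C7 to C5 and N2 to C9, which gives `COC(=O)[N:2]1[C@@H:9]([N+](=O)[O-])[C@H:5](C)[CH2:7][N:8]1C`; these are the paths with the nitro-bearing carbon at nitrogen. Either product is a five-membered ring with two ring nitrogens. In all four paths, C7-N8 drops to a single bond and so does the alkene bond C5-C9. Each way of joining has an endo and an exo transition state, named by the nitro group, and that makes four paths from the same two molecules.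

From the structures alone, the forecaster reasoned that the nitro group would polarize the alkene and leave C5 as the carbon open to attack. It mistakenly reasoned that C7 would be the more nucleophilic end of the dipole, and that N2 would be the less reactive end because of its ester group; in an azomethine imine such as this one, the nucleophilic end is the terminal nitrogen, N2. On its mistaken premise, the forecaster expected that pairing C7 with C5 and N2 with C9 would give the best match. The forecaster expected that in this pairing the endo path would have the lowest barrier and that the exo path would come next, because the nitro group would gain a stabilizing contact over the dipole. The forecaster reasoned from the same mistaken premise that the other pairing would fight the polarization, and added that it would put the methyl group next to the ester group. The forecaster expected that there the exo path would be slightly easier and that the endo path would be the highest of all, because the nitro group would get in the way at N8.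

Unless something else is named, barriers are counted from the separated molecules and given in electronic energy, in the gas phase, at ωB97M-V/def2-TZVP//B3LYP-D3(BJ)/def2-SVP. The blind forecast that the barriers would rise in the order the endo nitro-bearing carbon at nitrogen path, the exo nitro-bearing carbon at nitrogen path, the exo nitro-bearing carbon at carbon path and the endo nitro-bearing carbon at carbon path does not hold: in rising order of the barrier in electronic energy above the separated molecules at ωB97M-V/def2-TZVP//B3LYP-D3(BJ)/def2-SVP in the gas phase: the endo nitro-bearing carbon at carbon path, -2.8 kcal/mol; the exo nitro-bearing carbon at carbon path, 0.6 kcal/mol; the endo nitro-bearing carbon at nitrogen path, 4.0 kcal/mol, and the exo nitro-bearing carbon at nitrogen path, 4.6 kcal/mol, about the same.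

The endo and exo forms of one joining can now be set side by side. The barrier in electronic energy above the separated molecules at ωB97M-V/def2-TZVP//B3LYP-D3(BJ)/def2-SVP in the gas phase of the exo nitro-bearing carbon at carbon path lies 3.4 kcal/mol above that of the endo nitro-bearing carbon at carbon path, and the endo nitro-bearing carbon at carbon path is favoured over the exo nitro-bearing carbon at carbon path, of the paths computed. The two ways of joining can be compared as well. The barrier in electronic energy above the separated molecules at ωB97M-V/def2-TZVP//B3LYP-D3(BJ)/def2-SVP in the gas phase of the endo nitro-bearing carbon at carbon path lies 6.8 kcal/mol below that of the endo nitro-bearing carbon at nitrogen path. Likewise, the barrier in electronic energy above the separated molecules at ωB97M-V/def2-TZVP//B3LYP-D3(BJ)/def2-SVP in the gas phase of the endo nitro-bearing carbon at carbon path lies 7.4 kcal/mol below that of the exo nitro-bearing carbon at nitrogen path.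

Next come the transition states themselves. The bond orders are of Wiberg's kind, in the IAO basis, at B3LYP-D3(BJ)/def2-SVP. The transition state is early in all four paths. Take the two paths that close C7-C9 and N2-C5. C7-C9 has covered 24% of the way to its product bond order at the transition state of the endo nitro-bearing carbon at carbon path, and N2-C5 has covered 37% of the way to its product bond order. In the exo partner of that path, C7-C9 has covered 25% of the way to its product bond order at the transition state of the exo nitro-bearing carbon at carbon path, and N2-C5 has covered 37% of the way to its product bond order. The other two paths close C7-C5 and N2-C9. C7-C5 has covered 39% of the way to its product bond order at the transition state of the exo nitro-bearing carbon at nitrogen path, and N2-C9 has covered 23% of the way to its product bond order. In the endo partner of that path, C7-C5 has covered 43% of the way to its product bond order at the transition state of the endo nitro-bearing carbon at nitrogen path, and N2-C9 has covered 23% of the way to its product bond order. Reading each pair of bonds in turn, at the transition state of the exo nitro-bearing carbon at nitrogen path, C7-C5 is further along than N2-C9, and C7-C5 is further along than N2-C9 at the transition state of the endo nitro-bearing carbon at nitrogen path.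

How evenly do the two new bonds form across the four paths? In rising order of the synchronicity at the transition state: the endo nitro-bearing carbon at nitrogen path, 0.69, and the exo nitro-bearing carbon at nitrogen path, 0.74, about the same; the endo nitro-bearing carbon at carbon path, 0.80, and the exo nitro-bearing carbon at carbon path, 0.80, about the same.

Now the two products. In rising order of the reaction energy in electronic energy between the separate, relaxed molecules of the two sides at ωB97M-V/def2-TZVP//B3LYP-D3(BJ)/def2-SVP in the gas phase: the endo nitro-bearing carbon at nitrogen path, -54.2 kcal/mol, and the exo nitro-bearing carbon at nitrogen path, -54.2 kcal/mol, about the same; the endo nitro-bearing carbon at carbon path, -52.2 kcal/mol, and the exo nitro-bearing carbon at carbon path, -52.2 kcal/mol, about the same.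

Does the reaction energy go along with the barrier here?

Among the four paths, in every pair that differs in both, the lower barrier in electronic energy above the separated molecules at ωB97M-V/def2-TZVP//B3LYP-D3(BJ)/def2-SVP in the gas phase goes with the higher reaction energy between the separate, relaxed molecules of the two sides; in one further pair the barrier differs though the reaction energy does not.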